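`c1(c2oc(cc(c2ccc1Sc1n[c:3](ccc1)[Cl:1])=O)CC)C.n1ccc[n-:4]1`

At the saddle point of this step, how far have the forming C3-N4 bond and the breaking C3-Cl1 bond each changed, and how large is the barrier?

The step as drawn is `c1(c2oc(cc(c2ccc1Sc1n[c:3](ccc1)[Cl:1])=O)CC)C.n1ccc[n-:4]1>>c1(c2ccc(c(c2oc(c1)CC)C)Sc1n[c:3](-[n:4]2cccn2)ccc1)=O.[Cl-:1]`. The step is an attack by an anion at a halogen-bearing aromatic carbon.

The substrate holds a six-membered ring with one nitrogen atom. C3 is a carbon of that ring; it bears Cl1 and has the ring nitrogen as a direct neighbour. The carbon on the other side of that ring nitrogen carries a sulfur atom, which links the ring to a fused bicyclic unit with an ethyl group, a methyl group and a ring carbonyl group. The pyrazolide is a five-membered ring with two adjacent nitrogen atoms. Its formal negative charge is drawn on N4. On the right side, C3 bears N4 of the pyrazole ring, and Cl1 stands alone as chloride. One bond forms, C3-N4, and one breaks, C3-Cl1.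

Three questions are open. What do these two bonds look like at the transition state? Which partner gives up electrons there? What is the barrier?

For the substrate, the computation finds a C3-Cl1 length of 1.76 Å at the start of the path. The two changing bonds show lengths of 1.97 Å for C3-N4 and 1.79 Å for C3-Cl1 at the saddle point. The new bond comes out with C3-N4 at 1.41 Å at the path's product end.

How far has each bond changed? Here Wiberg bond orders and charges were taken from GFN2-xTB. The two bonds carry a C3-N4 bond order of 0.39 at the saddle and a C3-Cl1 bond order of 0.90.

Which partner gives up electrons? The pyrazolide has given up charge at the transition state, and the substrate has taken up charge at the saddle point.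

Now the energies. Here the measure is gas-phase electronic energy, from the two partners' complex, unless noted. OrbMol v2 (a neural network potential) supplied the structures and energies.

The calculation yields a 22.6 kcal/mol barrier. For the step as a whole, the computed figure is a reaction energy of -18.7 kcal/mol between the two end minima, the products staying together as one complex. The barrier comes from a single starting conformer. The potential approximates ωB97M-V in def2-TZVPD. To agree with DFT on like steps, the energy of the saddle point was lowered by three tenths of a kcal/mol.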